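`CC(=O)/[CH:4]=[N+:2](/C)[O-:3].C[C:1]([N+](=O)[O-])=[CH2:9]>>CC(=O)[C@@H:4]1[N:2](C)[O:3][CH2:9][C@@:1]1(C)[N+](=O)[O-]`

`C/[CH:4]=[N+:2](/C)[O-:3].C[C:1]([N+](=O)[O-])=[CH2:9]>>C[C@@H:4]1[N:2](C)[O:3][CH2:9][C@@:1]1(C)[N+](=O)[O-]`

As drawn, from left to right, either reaction is a 1,3-dipolar cycloaddition of a nitrone to an alkene.

The single change between the two structures is the group on C4 of the nitrone: an acetyl group in the acetyl member, a methyl group in the methyl member. In each nitrone, C4 carries that group and one hydrogen and is doubly bonded to N2; N2 also carries a methyl group and O3, and the drawing places a formal positive charge on N2 and a formal negative charge on O3. The alkene is the same molecule in both members: C1 carries a methyl group and a nitro group, and C9 is its methylene end. Two bonds form in both reactions, C4-C1 and O3-C9, and no bond breaks as drawn. C4-N2 drops to a single bond, and so does C1-C9. The changed group therefore stands directly on C4, an atom that gains a bond. Each product is a saturated five-membered ring running through C4, N2, O3, C9 and C1. In that ring, N2 keeps its methyl group, C9 is a methylene, C1 holds the methyl and nitro groups, and C4 holds a hydrogen and the acetyl or methyl group of its member. Each product is drawn as one stereoisomer, with defined centres at C4 and C1.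

The zero of both barriers is the separated molecules; electronic energy and the gas phase apply to every barrier here; the geometries come from B3LYP-D3(BJ)/def2-SVP for both levels; at 1.0 kcal/mol or less a gap counts as too close to call.

At B3LYP/def2-SVP one finds a barrier of 14.4 kcal/mol for the acetyl member and of 12.7 kcal/mol for the methyl member; the methyl member's is the lower by 1.7 kcal/mol.

For the acetyl member the barrier at B3LYP-D3(BJ)/def2-SVP is 4.1 kcal/mol, for the methyl member it is 3.8 kcal/mol; at 0.3 kcal/mol apart the two are too close to call.

With the change of level the acetyl member's barrier moves by -10.3 kcal/mol and the methyl member's by -8.9 kcal/mol; the methyl member's barrier less the acetyl member's makes a gap of -1.7 kcal/mol before the change and of -0.3 kcal/mol after, a move of 1.4 kcal/mol.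

For the 161 pairs counted in this class, which 208 reactions make up, a single barrier moves by a median of 8.5 kcal/mol, the gap of a pair by a median of 0.6 kcal/mol, signs left aside; eight of ten gaps stay within 1.1 kcal/mol; among the 95 pairs with a called gap at B3LYP/def2-SVP the order is the same at B3LYP-D3(BJ)/def2-SVP for 84, the other way round for none and too close to call for 11; this pair is among those counted.

Turning to a further pair of the class, the gap at B3LYP-D3(BJ)/def2-SVP is usually found within 1.1 kcal/mol of the gap at B3LYP/def2-SVP; against a gap's 0.6 kcal/mol, a barrier's own median move is 8.5 kcal/mol: twice as much or more; these numbers leave aside how near either level comes to the truth.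

For this pair the gap's move is 1.4 kcal/mol: beyond the 1.1 kcal/mol that covers eight cases of ten; and the order that is called at B3LYP/def2-SVP cannot be called at B3LYP-D3(BJ)/def2-SVP.

How often such an estimate holds was counted on some computed cases of the class; for further cases it may hold less often.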